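I begin with what the forecaster could see: the structures, the bonds that change, the level, the medium and the question. It could see no number of the calculation. I start from the same place. The reaction as drawn is `[Cl-:3].C#C[CH2:8][N+:9](C)(C)C>>C#C[CH2:8][Cl:3].C[N:9](C)C`. The step drawn here, read from left to right, is a bimolecular nucleophilic substitution at an onium salt by an anion. Partner A is `[Cl-:3]`, which bears Cl3, and partner B is `C#C[CH2:8][N+:9](C)(C)C`, which bears C8 and N9.

Now I read the structures. C8 is a methylene carbon. It carries the alkyne on one side and N9 on the other. N9 bears three methyl groups and a formal positive charge. Cl3 carries a formal negative charge and stands alone. On the right side, Cl3 is bonded to C8 and N9 is a neutral amine. The alkyne stays as drawn on both sides. The three methyl groups stay on N9. Cl3-C8 forms. C8-N9 breaks. Both changes meet at C8. One cation and one anion go in, and two neutral molecules come out. I hold those two bonds in mind and set everything else aside.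

The forecaster reasoned that the triple bond next to C8 would lower the barrier. The forecaster thought that the medium would stabilise the charged starting complex more than the neutral products. It judged that these two effects would decide the barrier. The forecaster expected C8-N9 to stand stretched past its normal length. The forecaster expected Cl3-C8 to stay well beyond its final value, since chloride should form long partial bonds. The forecaster reasoned that the medium would reduce the exothermicity. It expected a central transition state.

I turn to the calculation now, and I start at the saddle point. The search ends on a structure with a single imaginary frequency of 405i cm-1. The path runs in one stage. Inside that mode, Cl3-C8 makes up 51% of the stretching of the two forming and breaking bonds in the imaginary mode, and C8-N9 makes up 49% of the stretching of the two forming and breaking bonds in the imaginary mode. The three reacting atoms form an angle Cl3-C8-N9 of 166° at the transition state.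

Next I take the lengths, one bond at a time. The path opens with C8-N9 measuring 1.52 Å at the reactant end of the path. Next comes C8-N9 measuring 2.34 Å at the transition state. The forecast of 2.15 Å for C8-N9 is 0.19 Å shorter than the calculated value. On the chlorine side, the path closes with Cl3-C8 measuring 1.85 Å at the product end of the path. The saddle point has Cl3-C8 measuring 2.26 Å at the transition state. The forecast of 2.45 Å for Cl3-C8 is 0.19 Å longer than the calculated value.

That settles the distances. I need one definition for the next question. By bond order is meant the Wiberg bond order in the IAO basis, by charge the IAO charge, at B3LYP-D3(BJ)/ma-def2-SVP (with p functions on hydrogen). How far has each bond come? The optimised structure has Cl3-C8 with a bond order of 0.51 at the transition state and C8-N9 with a bond order of 0.24. Cl3-C8 stands at 55% of its change in bond order, and C8-N9 stands at 75% of its change in bond order. On average the two forming and breaking bonds stand at 65% of their change in bond order. The blind forecast that the transition state would be central does not hold: the transition state is late.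

The charge moves as well. Partner A has given up 0.45 e of charge at the transition state, and partner B has taken up 0.45 e of charge at the transition state.

Now I need the energy. Unless something else is named, barriers are counted from the complex of the two partners and given in electronic energy, in a conductor-like polarizable continuum model of acetonitrile, at ωB97M-V/def2-TZVP//B3LYP-D3(BJ)/ma-def2-SVP (with p functions on hydrogen); the geometries were optimised in that medium too. The step carries a reaction energy that comes to 24.6 kcal/mol in electronic energy between the minima at the two ends of the path at ωB97M-V/def2-TZVP//B3LYP-D3(BJ)/ma-def2-SVP (with p functions on hydrogen) in a conductor-like polarizable continuum model of acetonitrile. At this level the step is uphill between these minima, so the forecast of a merely reduced exothermicity does not hold. What does reaching the saddle point cost each partner? The electronic distortion energy of partner B at B3LYP-D3(BJ)/ma-def2-SVP (with p functions on hydrogen) in a conductor-like polarizable continuum model of acetonitrile, 46.4 kcal/mol, is larger than that of partner A, 0.0 kcal/mol. Against that cost stands an electronic interaction energy of -15.9 kcal/mol between the two distorted partners at the transition state at B3LYP-D3(BJ)/ma-def2-SVP (with p functions on hydrogen) in a conductor-like polarizable continuum model of acetonitrile. One question remains: how high is the climb? With the saddle point and the minima on both sides kept as optimised at B3LYP-D3(BJ)/ma-def2-SVP (with p functions on hydrogen), the barrier in electronic energy above the complex of the two partners in a conductor-like polarizable continuum model of acetonitrile comes to 35.3 kcal/mol at B3LYP-D3(BJ)/ma-def2-SVP (with p functions on hydrogen), 31.9 kcal/mol at B3LYP-D3(BJ)/def2-TZVP, 40.0 kcal/mol at M06-2X/def2-TZVP, 39.3 kcal/mol at ωB97X-D/def2-TZVP and 38.9 kcal/mol at ωB97M-V/def2-TZVP. The blind forecast of 20.0 kcal/mol for the barrier in electronic energy above the complex of the two partners at ωB97M-V/def2-TZVP//B3LYP-D3(BJ)/ma-def2-SVP (with p functions on hydrogen) in a conductor-like polarizable continuum model of acetonitrile lies 18.9 kcal/mol under the calculated value.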